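`CO[c:8]1[cH:1][cH:7]o[cH:4]1.C/[N:6]=[CH:3]/C1CC1`

A methoxy group sits on C8 of the five-membered ring in `CO[c:8]1[cH:1][cH:7]o[cH:4]1.C/[N:6]=[CH:3]/C1CC1>>CO[C:8]1=[CH:1][C@H:7]2O[C@@H:4]1[C@H:3](C1CC1)[N:6]2C`, and C8 is bonded to C4, one of the two ring carbons that react. The ring oxygen is bonded to both of these carbons, C4 and C7. Across the carbon-nitrogen double bond of the other molecule, C3 bears the cyclopropyl group and a hydrogen, and N6 bears a methyl group.

What has to change between the two sides? Two bonds form, C4-C3 and C7-N6. C3-N6 drops to a single bond. In the ring, C4-C8 and C1-C7 drop to single bonds, and C8-C1 rises to a double bond. In the product, C4 and C7 are joined by three bridges: the oxygen, the pair C8 and C1, and the pair C3 and N6. The step drawn here, read from left to right, is a hetero-Diels-Alder reaction of a diene with a heterodienophile.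

Where do the structures come from? The saddle point and the minima on both sides were optimised at B3LYP-D3(BJ)/def2-SVP, and the other levels here are single points on those geometries. At the saddle point the reacting atoms form a ring of six atoms, and its shape is exo.

How high is this saddle point at the level that located it? Unless the sentence names something else, read every energy as electronic energy at B3LYP-D3(BJ)/def2-SVP in the gas phase and every barrier as measured from the separated molecules. The calculation arrives at a barrier that comes to 23.8 kcal/mol above the separated molecules, in electronic energy at B3LYP-D3(BJ)/def2-SVP in the gas phase. The step itself comes with a -3.1 kcal/mol reaction energy between the separate, relaxed molecules of the two sides, in electronic energy at B3LYP-D3(BJ)/def2-SVP in the gas phase.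

What comes out when the functional stays and the basis set changes? On those geometries the calculation brings a barrier that comes to 28.2 kcal/mol above the separated molecules, in electronic energy at B3LYP-D3(BJ)/def2-TZVP//B3LYP-D3(BJ)/def2-SVP in the gas phase. Beside it stands a 2.5 kcal/mol reaction energy between the separate, relaxed molecules of the two sides, in electronic energy at B3LYP-D3(BJ)/def2-TZVP//B3LYP-D3(BJ)/def2-SVP in the gas phase. From B3LYP-D3(BJ)/def2-SVP to B3LYP-D3(BJ)/def2-TZVP//B3LYP-D3(BJ)/def2-SVP the barrier, counted from the separated molecules, rises by 4.4 kcal/mol; both barriers are in electronic energy in the gas phase.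

And with another functional in that basis set? On the same geometries the next level yields a barrier that comes to 27.0 kcal/mol above the separated molecules, in electronic energy at M06-2X/def2-TZVP//B3LYP-D3(BJ)/def2-SVP in the gas phase. For the step as a whole it yields a -4.0 kcal/mol reaction energy between the separate, relaxed molecules of the two sides, in electronic energy at M06-2X/def2-TZVP//B3LYP-D3(BJ)/def2-SVP in the gas phase. From B3LYP-D3(BJ)/def2-SVP to M06-2X/def2-TZVP//B3LYP-D3(BJ)/def2-SVP the barrier, counted from the separated molecules, rises by 3.2 kcal/mol; both barriers are in electronic energy in the gas phase.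

Two levels remain, and what do they give? One of them has a barrier that comes to 26.1 kcal/mol above the separated molecules, in electronic energy at ωB97M-V/def2-TZVP//B3LYP-D3(BJ)/def2-SVP in the gas phase, along with a -7.1 kcal/mol reaction energy between the separate, relaxed molecules of the two sides, in electronic energy at ωB97M-V/def2-TZVP//B3LYP-D3(BJ)/def2-SVP in the gas phase. From B3LYP-D3(BJ)/def2-SVP to ωB97M-V/def2-TZVP//B3LYP-D3(BJ)/def2-SVP the barrier, counted from the separated molecules, rises by 2.3 kcal/mol; both barriers are in electronic energy in the gas phase. The other has a barrier that comes to 28.5 kcal/mol above the separated molecules, in electronic energy at ωB97X-D/def2-TZVP//B3LYP-D3(BJ)/def2-SVP in the gas phase, along with a -4.6 kcal/mol reaction energy between the separate, relaxed molecules of the two sides, in electronic energy at ωB97X-D/def2-TZVP//B3LYP-D3(BJ)/def2-SVP in the gas phase. From B3LYP-D3(BJ)/def2-SVP to ωB97X-D/def2-TZVP//B3LYP-D3(BJ)/def2-SVP the barrier, counted from the separated molecules, rises by 4.7 kcal/mol; both barriers are in electronic energy in the gas phase.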